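Start at the reactant end, with every bond still as drawn. The molecule is `Nc1coc(=O)[nH]1`, a five-membered ring that holds one oxygen and one nitrogen, with a carbonyl group between them. With labels on the reacting atoms it is `O=c1[nH]c([NH2:3])[cH:7]o1`. An amino group, whose nitrogen is N3, hangs on one ring carbon. The neighbouring ring carbon, C7, carries the hydrogen H7 and is bonded to the ring oxygen on its other side.

The product is `O=c1[nH]c([NH3+:3])[c-:7]o1`. H7 has moved from carbon to nitrogen. N3 now bears three hydrogens and a positive formal charge, and C7 is left with a negative formal charge. Two bonds change in this step. C7-H7 breaks. N3-H7 forms. The hydrogen crosses between two atoms that are separated by one ring carbon, so the reacting atoms close a ring of four: C7, H7, N3 and the carbon that joins them.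

Three things are open. How high is the climb for such a shift? Where along the path does the top lie? And does the hydrogen let go of carbon and take hold of nitrogen in one motion, or one after the other?

Two conventions are needed to follow the path. On energies: unless something else is named, an energy here is an electronic energy at B3LYP-D3(BJ)/def2-SVP in the gas phase, and a barrier is counted from the minimum at the reactant end of the path. On the bonds: by bond order is meant the Wiberg bond order in the IAO basis, by charge the IAO charge.

Near the start of the stretch, the thing to look at is how H7 stands between its two partners. The calculation finds that at 7% of the stretch of the path in which the bonds change the electronic energy at B3LYP-D3(BJ)/def2-SVP in the gas phase is 45.9 kcal/mol above the minimum at the reactant end of the path, with N3-H7 at 1.83 Å (bond order 0.05), C7-H7 at 1.15 Å (0.86).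

The next place to look is the top of the path, again at the two distances to H7 and the two bond orders. There the calculation finds that at 52% of that stretch the energy is 81.8 kcal/mol, with N3-H7 at 1.27 Å (bond order 0.49), C7-H7 at 1.57 Å (0.39).

That settles where the top lies and what the hydrogen looks like there. For the height of the climb, the calculation gives an 81.8 kcal/mol barrier in electronic energy above the minimum at the reactant end of the path at B3LYP-D3(BJ)/def2-SVP in the gas phase. A second energy on the same geometries gives an 82.2 kcal/mol barrier in electronic energy above the minimum at the reactant end of the path at ωB97M-V/def2-TZVP//B3LYP-D3(BJ)/def2-SVP in the gas phase.

The question of sequence is still open. For a chemist who wants to draw arrows for this step, it matters whether one arrow goes down by itself or both go down as a pair. The calculation followed both bonds over the whole stretch, from the reactant end to the product end, and its finding is that along the path C7-H7 and N3-H7 change together.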